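The forecaster could see the two reactants, the two products, the four bonds that change and the setting of the calculation; it could see no length, no bond order, no charge and no energy. The reactants are methanol, `C[OH:8]`, and an imine that bears a methyl group and a vinyl group on its carbon, `[H]/N=[C:3](\C)[CH:6]=C`. The products are `[H]/N=[C:3](/C)[O:8]C` and ethene, `C=[CH2:6]`. In the reactants O8 is bonded to H8, and C3 is bonded to C6, the inner carbon of the vinyl group. In the products O8 is bonded to C3 and the former H8 is bonded to C6. Two bonds form, H8-C6 and O8-C3, and two break, O8-H8 and C3-C6. The four reacting atoms H8, C6, C3 and O8 make up a ring of four atoms at the transition state.

The forecaster reasoned that a ring of four atoms would carry a penalty in energy whatever the substituents do. It thought that the groups around the reacting atoms would give only some help. The nitrogen on C3 was thought to draw electron density from that carbon, so that the oxygen could begin to bond there. The forecaster argued that the handing over of a hydrogen from oxygen to a vinyl carbon would be unfavourable in such a ring, because the hydrogen would sit between two atoms with poor orbital alignment. From these points the forecaster concluded that the barrier should be high.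

On the position of the transition state the forecaster reasoned from the balance of bonds. It judged that one carbon-carbon and one oxygen-hydrogen bond would be exchanged for one carbon-oxygen and one carbon-hydrogen bond, so that the two sides should lie close in energy. The forecaster inferred that no driving force would pull the transition state toward either side, and it expected a geometry between those of reactants and products. The forecaster pictured C3-C6 as stretched beyond a normal length but not broken. It expected H8-C6 to be a partly made bond at that point.

The RGD1 data set gives the saddle point and the energies: electronic energies at B3LYP-D3/TZVP in the gas phase, each side as the set optimised it, each molecule on its own. Ours, on the set's geometries, are the bond orders (Wiberg, IAO basis) and the IAO charges, at B3LYP-D3(BJ)/def2-SVP. The set assigned the saddle point to this reaction with a trained classifier, and it reports no path followed from it at a DFT level.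

The geometry of the ring comes before the energies. For the new bond to hydrogen, the optimised saddle point has H8-C6 at 1.32 Å at the transition state. On this length: the forecast of 1.45 Å for H8-C6 was 0.13 Å too long, which counts as a hit. The bond that H8 gives up appears as O8-H8 at 1.27 Å. The carbon-carbon bond of the ring is found as C3-C6 at 2.13 Å. The forecast of 2.15 Å for C3-C6 was 0.02 Å too long, which counts as a hit. The fourth side of the ring is O8-C3 at 1.97 Å.

The bond orders describe the same picture in another measure. Of the two forming bonds, the bond order of H8-C6 at the transition state, 0.46, is larger than that of O8-C3, 0.37. Of the two breaking bonds, the bond order of O8-H8 at the transition state, 0.36, and that of C3-C6, 0.32, are about the same. Each bond order can be set against its values in reactant and product, which gives a share of change for each bond. For the forming bonds, H8-C6 has made 48% of its change in bond order at the transition state, and O8-C3 has made 36% of its change in bond order. For the breaking bonds, O8-H8 has made 59% of its change in bond order, and C3-C6 has made 69% of its change in bond order. Two pairs of bonds can be told apart on these shares: at the transition state, C3-C6 is further along than H8-C6, and at the transition state, O8-C3 is less advanced than C3-C6. How evenly the four changes are spread is expressed by a synchronicity of 0.86 at the transition state. Over the whole ring, the four forming and breaking bonds have made 53% of their change in bond order on average at the transition state. As to where the saddle point stands between the two sides, the blind forecast that the transition state would be central holds: the transition state is central.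

The energies remain. The balance between the two sides comes out as a reaction energy of -2.4 kcal/mol. The back reaction, from the imidate and ethene, faces a reverse barrier of 77.0 kcal/mol above the separate products. In the forward direction the calculation finds a 74.6 kcal/mol barrier above the separate reactants. For this height, the blind forecast of 50.0 kcal/mol for the barrier was 24.6 kcal/mol too low.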